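Bonds to break and make in `CCC[C@H]1C[C@:2]2(C)[N:1]=[N:6][C@H:7]1[N:4]=[N:9]2>>CCC[C@H]1C[C:2](C)=[N:1][N:6]=[CH:7]1.[N:4]#[N:9]`: C2-N9 and N4-C7 break, N9-N4 rises to a triple bond, C2-N1 rises to a double bond, C7-N6 rises to a double bond, and N6-N1 drops to a single bond. No bond forms between atoms that start unbonded: every gain in order lands on a link already there.

Now the reactant, `CCC[C@H]1C[C@:2]2(C)[N:1]=[N:6][C@H:7]1[N:4]=[N:9]2`, which is a cage. C2 and C7 are the bridgeheads, and three bridges of two atoms each run between them: N1 and N6, N4 and N9, and a methylene bonded to C2 plus the propyl-bearing carbon bonded to C7. C2 also carries a methyl group, and C7 a hydrogen. That makes eight ring atoms in the cage, and any two bridges with the bridgeheads close a six-membered ring.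

The ring to watch is C2, N1, N6, C7, N4, N9: it holds both nitrogen-nitrogen double bonds and every bond on my list. Going round it, the reactant reads single, double, single, single, double, single. The same path in the products reads double, single, double, gone, triple, gone. The count of drawn bonds around that path is eight on both sides, and neither side has a formal charge, so the bookkeeping closes.

Everything outside that ring stays put: no hydrogen moves, and the methyl group, the methylene and the propyl-bearing carbon keep their bonds. What comes out is `CCC[C@@H]1[CH:7]=[N:6][N:1]=[C:2](C)C1`, a six-membered ring of C2, N1, N6, C7, the propyl-bearing carbon and the methylene, plus `[N:4]#[N:9]`, made of N4 and N9. C2 and C7 each start with four neighbours and end with three. The two carbons are different as drawn: C2 has the methyl group and the methylene, C7 the hydrogen and the propyl-bearing carbon. All six changes belong to the same step, with one saddle point between the cage and the two products.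

Energies are electronic, at B3LYP-D3(BJ)/def2-SVP; the barrier is counted from the minimum at the reactant end of the path; each number in a solvent rests on single points at the gas-phase geometries and is set against the gas phase; 0.5 kcal/mol or less counts as about the same. The calculation finds a barrier of 10.0 kcal/mol in the gas phase for this step. The conductor-like model leaves the barrier unchanged to the tenth of a kcal/mol in acetonitrile and raises it by 0.1 kcal/mol in toluene: both count as about the same as in the gas phase. SMD raises the barrier by 0.3 kcal/mol in acetonitrile and raises it by 0.2 kcal/mol in toluene: both count as about the same as in the gas phase. The conductor-like model and SMD lie within 0.5 kcal/mol of each other in the barrier, for each solvent. Charges are IAO charges. The labelled atoms as drawn are the bridgehead carbons C2 and C7 and the four nitrogens N1, N6, N4 and N9; at them C2-N9 and N4-C7 break, N9-N4 rises to a triple bond, C2-N1 rises to a double bond, C7-N6 rises to a double bond and N6-N1 drops to a single bond. The labelled atoms bear about as much charge, whatever its sign, at the transition state as at the reactant end of the path. Take 100 steps computed alike whose labelled atoms bear about as much charge, signs aside, at the transition state: acetonitrile in the conductor-like model lowers the barrier in 51 of them, leaves it about the same in 33 and raises it in 16; this step is among the 33 with about the same barrier; in SMD acetonitrile leaves this step's barrier about the same.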